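Which groups sit on the reacting atoms of `CCO/[CH:4]=[CH:5]/[O:7][CH2:2]/[CH:9]=[CH:1]\C>>CCO[C@H:4]([C@@H:1](C)[CH:9]=[CH2:2])[CH:5]=[O:7]`? An ethoxy group sits on C4, which is doubly bonded to C5. C5 carries the ether oxygen O7, and O7 links through the methylene carbon C2 to C9. C9 is doubly bonded to C1, and C1 carries a methyl group. The reacting atoms make up an open chain of six atoms, running C4, C5, O7, C2, C9, C1, with a carbon-carbon double bond at each end and the ether linkage between them. The ethoxy group and the methyl group therefore stand on the two terminal carbons of that chain. As drawn, the double bond at C4 is trans, with the ethoxy group opposite O7, and the double bond at C1 is cis, with the methyl group on the same side as C2.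

What has become of these atoms on the product side? C4 still carries the ethoxy group, and it is now bonded to C1 and to C5, which has become an aldehyde carbon with O7 as its carbonyl oxygen. C1 still carries the methyl group, and it also bears a vinyl group made of C9 and the terminal methylene carbon C2. C4 and C1 are neighbouring stereocentres in the product as drawn.

Which bonds must change to get there? The two ends of the chain are joined: C4-C1 forms. The ether linkage is cut: O7-C2 breaks. The remaining four bonds of the chain change their order in the same step, and the double bonds of the reactant are replaced by two new ones, one carbon-oxygen and one carbon-carbon.

What shape do the reacting atoms take on the way? In the optimised transition state they form a ring of six atoms, and that ring is a boat.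

How high is the saddle point that separates the ether from the aldehyde?

No structure was relaxed in a solvent: each number there rests on single points at the gas-phase geometries and is set against the gas phase; energies are electronic, at B3LYP-D3(BJ)/def2-SVP, the barrier counted from the minimum at the reactant end of the path; 0.5 kcal/mol or less counts as about the same. The passage from the ether to the aldehyde has a barrier of 27.0 kcal/mol in the gas phase.

The conductor-like model lowers the barrier by 1.7 kcal/mol in acetonitrile and lowers it by 0.9 kcal/mol in toluene. SMD lowers the barrier by 0.9 kcal/mol in acetonitrile and lowers it by 0.5 kcal/mol in toluene: the second counts as about the same as in the gas phase. The two continuum models part most for acetonitrile: SMD gives a barrier 0.8 kcal/mol higher than the conductor-like model.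

By charge is meant the IAO charge. The labelled atoms are the ethoxy-bearing C4, its neighbour C5, the ether oxygen O7, the methylene carbon C2, C9 and the methyl-bearing C1, and at them C4-C1 forms, O7-C2 breaks, C5-O7 rises to a double bond, C2-C9 rises to a double bond, C4-C5 drops to a single bond and C9-C1 drops to a single bond. At the transition state the labelled atoms bear 0.22 e more charge, signs aside, than at the reactant end of the path. Take 100 steps computed alike whose labelled atoms bear over 0.10 e more charge, signs aside, at the transition state: acetonitrile in the conductor-like model lowers the barrier in 64 of them, leaves it about the same in 20 and raises it in 16; this step is among the 64 with the lower barrier; in SMD acetonitrile lowers this step's barrier.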